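Student: What is in this drawing, and what becomes of each atom of the ring?

Tutor: Take the step as drawn, with labels on the reacting atoms: `FC(F)(F)c1ccc([C:6]2=[C:1](Cl)[CH2:9][C:5](=[O:7])[CH2:2]2)cc1>>[O+:7]#[C-:5].FC(F)(F)c1ccc([C:6]([C:1](Cl)=[CH2:9])=[CH2:2])cc1`.

The step drawn here, read from left to right, is a cheletropic loss of carbon monoxide from a cyclic ketone to a diene.

Start with the groups at those atoms. C5 carries the ketone oxygen O7, and a methylene carbon stands on each side of it, C9 and C2. C1, the ring neighbour of C9, bears the chlorine. C6, the ring neighbour of C2, bears a benzene ring with the trifluoromethyl group para to the point of attachment. The molecule on the left is a five-membered cyclic ketone with one double bond in its ring.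

The right side holds two molecules. One is carbon monoxide, built from C5 and O7, drawn with a formal positive charge on O7 and a formal negative charge on C5. The other is an open-chain diene whose four-carbon backbone runs C9, C1, C6, C2, with C9 and C2 as its methylene ends.

Two bonds break, C9-C5 and C2-C5, and these are the two ring bonds at the carbonyl carbon. No bond joins two atoms that were apart on the left. C9-C1 rises to a double bond. C6-C2 rises to a double bond. C1-C6, the double bond of the ring, drops to a single bond. C5-O7 rises to a triple bond.

A reaction energy here is the product side's energy less the reactant side's, taken between the separate, relaxed molecules of the two sides; throughout this class one molecule becomes two; everything here is at B3LYP-D3(BJ)/def2-SVP in the gas phase, the geometries and harmonic frequencies too. For this step the calculation gives a reaction energy of 32.5 kcal/mol in electronic energy and of 28.3 kcal/mol with zero-point energy: its correction is -4.2 kcal/mol. Zero-point energy is what vibrations hold even at absolute zero; one molecule ends as two, so some vibrations have turned into free motion, and the product side holds less zero-point energy. Across all classes, over 8,144 computed steps in which one molecule becomes two (none larger than 24 non-hydrogen atoms), -3.8 kcal/mol is the median correction, and from -5.0 kcal/mol to -2.4 kcal/mol lie four in five; for any such step of a class not counted here: take 3.8 kcal/mol off its electronic reaction energy; margin 1.4 kcal/mol. Within the class, over 454 counted steps, the correction has its median at -4.1 kcal/mol; -4.3 kcal/mol to -3.8 kcal/mol holds four of five; the step told here stands inside that range. For a further step of the class: take 4.1 kcal/mol off its electronic reaction energy to obtain the one with zero-point energy; margin 0.3 kcal/mol, as far as that range reaches from the median; the two margins come from how far the corrections scatter; the error of the level itself is in neither. On this step, by the count of molecules alone, 32.5 kcal/mol less 3.8 kcal/mol gives 28.7 kcal/mol, 0.4 kcal/mol from the computed 28.3 kcal/mol: inside the count's margin of 1.4 kcal/mol. The class's rule on this step: 32.5 kcal/mol less 4.1 kcal/mol gives 28.4 kcal/mol, 0.1 kcal/mol from the computed 28.3 kcal/mol, inside the class's margin of 0.3 kcal/mol; here the class's rule comes nearer. B3LYP-D3(BJ)/def2-SVP puts this step's electronic reaction energy too high: on the same geometries ωB97M-V/def2-TZVP gives +25.5 kcal/mol.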